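Read the groups off the drawing: `C[C:6]#[N+:8][C-:9](c1ccncc1)[CH:5]=[CH2:1]>>C[C:6]1=[N:8][C:9](c2ccncc2)=[CH:5][CH2:1]1`. In the reactant, C6 carries a methyl group and is tied to N8 by a triple bond. N8 bears the formal plus charge and links C6 to C9. C9 bears the formal minus charge and carries two groups: a pyridine ring, attached through the ring carbon opposite the ring nitrogen, and a vinyl group. That vinyl group is made up of C5 and C1: C5 holds one hydrogen and is tied to C9, while C1 is a methylene end with two hydrogens. The product, `CC1=NC(c2ccncc2)=CC1`, carries no formal charges. It has a five-membered ring holding one nitrogen, and the methyl group and the pyridine ring both stand on that ring as substituents.

The step drawn here, read from left to right, is a 1,5-electrocyclisation of a C-vinyl nitrile ylide.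

Follow the atoms along the open chain of the reactant: C1, C5, C9, N8, C6. The two ends of that chain are C1 and C6, and these are the atoms that meet. C6-C1 forms as the one new bond, so the chain closes on itself. No bond breaks in this step, and the remaining changes are changes of order. C5-C1, the double bond of the vinyl group, drops to a single bond, and C1 becomes the ring methylene between C5 and C6. C9-C5 rises to a double bond, which puts the carbon-carbon double bond of the product on the carbon that bears the pyridine ring. C6-N8, triple in the reactant, is drawn double in the product, and the methyl group stays on C6. C9-N8 is drawn single on both sides. No hydrogen moves: C5 keeps its one and C1 its two. In the product C6 has three neighbours, namely the methyl carbon, N8 and C1, and C9 has three as well, namely N8, C5 and the pyridine carbon. The formal charges on N8 and C9 are gone.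

How far a bond has come means the share that it has made of its change in Wiberg bond order between the path's two ends; energies are electronic, at B3LYP-D3(BJ)/def2-SVP, in the gas phase, counted from the minimum at the reactant end of the path.

The barrier comes to 11.8 kcal/mol, the reaction energy to -42.1 kcal/mol.

The saddle point in numbers: C6-C1 2.42 Å (bond order 0.31).

At the saddle point the forming bond has come 25% of its way; its class, 66 steps computed alike, has a median of 25%, with eight of ten from 24% to 25%: this step lies at the upper edge of that span, within a point of its end.

Of these steps the half with a reaction energy of -42.9 kcal/mol or under has its saddle points at a median of 24%, the other half at 25%: within a point of each other: in this class the two halves do not part; this step is of the less downhill half.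

Its class beside two others computed alike, in the order of their median reaction energies; each gives that median and the median of how far the bonds have come at the saddle points: this step's own class, 66 steps: -42.9 kcal/mol, 25%; 180 steps of the kind a 4 pi electrocyclic ring closure of a pentadienyl cation: -21.1 kcal/mol, 29%; 208 steps of the kind an ester pyrolysis (syn elimination of an acid from a carboxylic or carbonic ester): +8.8 kcal/mol, 53%.

Eight of ten or more of the steps of this step's class keep within one point of its median; allow for as much on a next step of the class. B3LYP-D3(BJ)/def2-SVP puts this step's reaction energy too high: on the same geometries ωB97M-V/def2-TZVP gives -51.5 kcal/mol. At ωB97M-V/def2-TZVP the median reaction energy for this step's class would be about -51 kcal/mol in place of -42.9 kcal/mol.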